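`Clc1ccc(/[CH:3]=[S+:7]/[O-:1])cc1.CS[C:8]#[CH:9]`

The ring of five reacting atoms at the saddle point runs C3, S7, O1, C9, C8, and it belongs to this reaction: `Clc1ccc(/[CH:3]=[S+:7]/[O-:1])cc1.CS[C:8]#[CH:9]>>CS[C:8]1=[CH:9][O:1][S:7][C@H:3]1c1ccc(Cl)cc1`. As drawn, from left to right, this step is a 1,3-dipolar cycloaddition of a sulfine (a thiocarbonyl oxide) to an alkyne.

Reading the drawing, for later me: the sulfine carbon C3 carries the para-chlorophenyl group and one hydrogen, S7 has the formal plus and O1 the formal minus. The alkyne has the methylsulfanyl group on C8 and a hydrogen on C9. Two bonds form, C3-C8 and O1-C9. C3-S7 drops to a single bond. C8-C9 is a triple bond on the left and a double bond on the right. In the product, S7 stays bonded to both C3 and O1, and both formal charges are gone.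

The saddle point and the minima on both sides were optimised at B3LYP-D3(BJ)/def2-SVP, and every other level here is a single point on those structures. How high is the barrier at the geometry's own level? What do the other levels give for this same saddle point? How far does each one stand from the geometry's own number?

Convention before any energy: the level is B3LYP-D3(BJ)/def2-SVP in the gas phase and the energies are given in electronic energy, unless something else is named; a barrier is counted from the separated molecules. The optimised structures have a barrier of 6.8 kcal/mol in electronic energy above the separated molecules at B3LYP-D3(BJ)/def2-SVP in the gas phase. The single points start with a barrier of 16.1 kcal/mol in electronic energy above the separated molecules at B3LYP/6-31G(d)//B3LYP-D3(BJ)/def2-SVP in the gas phase. Next on the list comes a barrier of 7.0 kcal/mol in electronic energy above the separated molecules at B3LYP-D3(BJ)/6-31G(d)//B3LYP-D3(BJ)/def2-SVP in the gas phase. Changing to another name on the list brings a barrier of 13.5 kcal/mol in electronic energy above the separated molecules at PBE0-D3(BJ)/def2-TZVP//B3LYP-D3(BJ)/def2-SVP in the gas phase. The remaining single point has a barrier of 20.1 kcal/mol in electronic energy above the separated molecules at ωB97X-D/def2-TZVP//B3LYP-D3(BJ)/def2-SVP in the gas phase.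

Now the other end of the step, the product `CSC1=COS[C@H]1c1ccc(Cl)cc1` against the two starting molecules, in the same order of levels. The optimised minima have a reaction energy in electronic energy between the separate, relaxed molecules of the two sides at B3LYP-D3(BJ)/def2-SVP in the gas phase that comes to -63.9 kcal/mol. The calculation then gives a reaction energy in electronic energy between the separate, relaxed molecules of the two sides at B3LYP/6-31G(d)//B3LYP-D3(BJ)/def2-SVP in the gas phase that comes to -53.2 kcal/mol. Next stands a reaction energy in electronic energy between the separate, relaxed molecules of the two sides at B3LYP-D3(BJ)/6-31G(d)//B3LYP-D3(BJ)/def2-SVP in the gas phase that comes to -63.5 kcal/mol. The fourth entry is a reaction energy in electronic energy between the separate, relaxed molecules of the two sides at PBE0-D3(BJ)/def2-TZVP//B3LYP-D3(BJ)/def2-SVP in the gas phase that comes to -54.0 kcal/mol. The list closes with a reaction energy in electronic energy between the separate, relaxed molecules of the two sides at ωB97X-D/def2-TZVP//B3LYP-D3(BJ)/def2-SVP in the gas phase that comes to -50.8 kcal/mol.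

Back to the saddle point, with each single point set against the geometry's own level. Going from B3LYP-D3(BJ)/def2-SVP to B3LYP/6-31G(d)//B3LYP-D3(BJ)/def2-SVP, in electronic energy in the gas phase, raises the barrier, counted from the separated molecules, by 9.3 kcal/mol. Then, going from B3LYP-D3(BJ)/def2-SVP to B3LYP-D3(BJ)/6-31G(d)//B3LYP-D3(BJ)/def2-SVP, in electronic energy in the gas phase, moves the barrier, counted from the separated molecules, by 0.2 kcal/mol, which counts as about the same. On to the next one: going from B3LYP-D3(BJ)/def2-SVP to PBE0-D3(BJ)/def2-TZVP//B3LYP-D3(BJ)/def2-SVP, in electronic energy in the gas phase, raises the barrier, counted from the separated molecules, by 6.7 kcal/mol. Finally, going from B3LYP-D3(BJ)/def2-SVP to ωB97X-D/def2-TZVP//B3LYP-D3(BJ)/def2-SVP, in electronic energy in the gas phase, raises the barrier, counted from the separated molecules, by 13.3 kcal/mol.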